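`Fc1ccccc1[C:1]1(c2ccccc2F)[N:8]=[N:7][CH2:2][S:6]1`

A: Start with the groups at the reacting atoms. C1 carries two ortho-fluorophenyl rings and is bonded to S6 and N8. C2 is a bare methylene between S6 and N7.

B: And the ring they belong to?

A: The reactant is a five-membered ring with one sulfur, two carbons and a nitrogen-nitrogen double bond. The step as drawn is `Fc1ccccc1[C:1]1(c2ccccc2F)[N:8]=[N:7][CH2:2][S:6]1>>Fc1ccccc1[C-:1](c1ccccc1F)[S+:6]=[CH2:2].[N:8]#[N:7]`.

B: What kind of step is that?

A: As drawn, from left to right, this step is a loss of dinitrogen from a 2,5-dihydro-1,3,4-thiadiazole to a reactive thiocarbonyl ylide, which goes on to a thiirane in the Barton-Kellogg olefination.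

B: Which bonds change in the drawing?

A: C2-N7 and N8-C1 break. C2-S6 rises to a double bond, and N7-N8 leaves as dinitrogen. C1 ends with a formal negative charge and S6 with a formal positive charge.

B: What would one expect from the structures alone?

A: The two aryl groups on C1 should stabilise a carbanion-like centre there and lower the barrier somewhat against alkyl cases. The forecaster judged that mild to moderate heating would be enough to lose dinitrogen from such a ring.

B: And the energy of the whole step?

A: The forecaster thought that the very stable dinitrogen would be paid for by the reactive ylide. It expected the products to lie above the reactant in electronic energy.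

B: Then to the numbers. On what footing do we count?

A: The level is ωB97M-V/def2-TZVP//B3LYP-D3(BJ)/def2-SVP in the gas phase and the energies are given in electronic energy, unless something else is named; a barrier is counted from the reactant at its lowest located minimum.

B: How high is the climb?

A: The calculation gives a 25.4 kcal/mol barrier in electronic energy above the reactant at its lowest located minimum at ωB97M-V/def2-TZVP//B3LYP-D3(BJ)/def2-SVP in the gas phase. The blind forecast of 27.0 kcal/mol for the barrier in electronic energy above the reactant at its lowest located minimum at ωB97M-V/def2-TZVP//B3LYP-D3(BJ)/def2-SVP in the gas phase came out 1.6 kcal/mol too high, which counts as a hit.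

B: The path has a minimum of its own at the reactant end. What does a count from there give?

A: There the calculation has a 25.4 kcal/mol barrier in electronic energy above the minimum at the reactant end of the path at ωB97M-V/def2-TZVP//B3LYP-D3(BJ)/def2-SVP in the gas phase.

B: Keep the geometries and change the method. What comes out?

A: The barrier in electronic energy above the reactant at its lowest located minimum in the gas phase, always with the saddle point and the minima on both sides as optimised at B3LYP-D3(BJ)/def2-SVP, comes to 19.8 kcal/mol at B3LYP-D3(BJ)/def2-SVP, 24.6 kcal/mol at M06-2X/6-311+G(d,p), 22.2 kcal/mol at PBE0-D3(BJ)/def2-TZVP, 29.3 kcal/mol at ωB97X-D/def2-SVP and 25.4 kcal/mol at ωB97M-V/def2-TZVP.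

B: And each shift against the method of the geometries?

A: Set against B3LYP-D3(BJ)/def2-SVP, PBE0-D3(BJ)/def2-TZVP//B3LYP-D3(BJ)/def2-SVP raises the barrier, counted from the reactant at its lowest located minimum, by 2.4 kcal/mol, both in electronic energy in the gas phase.

B: The other two?

A: Set against B3LYP-D3(BJ)/def2-SVP, M06-2X/6-311+G(d,p)//B3LYP-D3(BJ)/def2-SVP raises the barrier, counted from the reactant at its lowest located minimum, by 4.8 kcal/mol, both in electronic energy in the gas phase. Set against B3LYP-D3(BJ)/def2-SVP, ωB97X-D/def2-SVP//B3LYP-D3(BJ)/def2-SVP raises the barrier, counted from the reactant at its lowest located minimum, by 9.5 kcal/mol, both in electronic energy in the gas phase.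

B: Where does the step lead?

A: The step has a -3.1 kcal/mol reaction energy in electronic energy between the minima at the two ends of the path at ωB97M-V/def2-TZVP//B3LYP-D3(BJ)/def2-SVP in the gas phase. The same path shows a -1.7 kcal/mol reaction energy in electronic energy between the minima at the two ends of the path at B3LYP-D3(BJ)/def2-SVP in the gas phase. The two sides show a -1.7 kcal/mol reaction energy in electronic energy between the separate, relaxed molecules of the two sides at ωB97M-V/def2-TZVP//B3LYP-D3(BJ)/def2-SVP in the gas phase. The blind forecast of 8.0 kcal/mol for the reaction energy in electronic energy between the separate, relaxed molecules of the two sides at ωB97M-V/def2-TZVP//B3LYP-D3(BJ)/def2-SVP in the gas phase came out 9.7 kcal/mol too high.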